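I start with what is drawn. The reactant is `FC(F)[c:1]1[cH:9][cH:11][cH:5][c:12]([O:6][CH2:10][CH:3]=[CH2:13])[cH:4]1`. A benzene ring carries two groups. On C1 sits a difluoromethyl group. On C12 sits an ether oxygen, O6, and O6 holds an allyl chain: C10, then C3, then the terminal methylene C13. C4 lies between C1 and C12. C5 is the ring carbon on the other flank of C12, and it bears a hydrogen.

The product is `FC(F)[C:1]1=[CH:4][C:12](=[O:6])[C@H:5]([CH2:13][CH:3]=[CH2:10])[CH:11]=[CH:9]1`. I compare atom by atom. C5-C13 forms. O6-C10 breaks. C12-O6 rises to a double bond, so the ether oxygen ends as a ketone oxygen. In the chain, C10-C3 rises to a double bond and C3-C13 drops to a single bond; the allyl group has turned end for end. C5 now carries four substituents and is a stereocentre, and the ring is a cyclohexadienone.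

The reacting atoms are O6, C10, C3, C13, C5 and C12. At the saddle point their ring takes the chair shape. That geometry, and the minima on both sides, were optimised at B3LYP-D3(BJ)/def2-SVP.

Now I need energies, and a convention comes with them: barriers are counted from the reactant at its lowest located minimum; unless something else is named they are given in electronic energy, in the gas phase, at B3LYP-D3(BJ)/def2-SVP. How high is the climb to the chair? The calculation finds a 34.8 kcal/mol barrier in electronic energy above the reactant at its lowest located minimum at B3LYP-D3(BJ)/def2-SVP in the gas phase. Where does the dienone end up? I get a reaction energy of 11.6 kcal/mol in electronic energy between the separate, relaxed molecules of the two sides at B3LYP-D3(BJ)/def2-SVP in the gas phase.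

How does the number differ at another level, as single points on these same optimised geometries? I take the basis set of the same functional to begin with. As for the barrier, going from B3LYP-D3(BJ)/def2-SVP to B3LYP-D3(BJ)/def2-TZVP//B3LYP-D3(BJ)/def2-SVP, in electronic energy in the gas phase, lowers the barrier, counted from the reactant at its lowest located minimum, by 2.9 kcal/mol. That leaves a 31.9 kcal/mol barrier in electronic energy above the reactant at its lowest located minimum at B3LYP-D3(BJ)/def2-TZVP//B3LYP-D3(BJ)/def2-SVP in the gas phase. For the step as a whole this level has a reaction energy of 10.8 kcal/mol in electronic energy between the separate, relaxed molecules of the two sides at B3LYP-D3(BJ)/def2-TZVP//B3LYP-D3(BJ)/def2-SVP in the gas phase.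

Next a different functional on the starting basis set. Here going from B3LYP-D3(BJ)/def2-SVP to PBE0-D3(BJ)/def2-SVP//B3LYP-D3(BJ)/def2-SVP, in electronic energy in the gas phase, raises the barrier, counted from the reactant at its lowest located minimum, by 3.4 kcal/mol. The result is a 38.1 kcal/mol barrier in electronic energy above the reactant at its lowest located minimum at PBE0-D3(BJ)/def2-SVP//B3LYP-D3(BJ)/def2-SVP in the gas phase.

Then the third functional, with two basis sets of its own. With one of them, going from B3LYP-D3(BJ)/def2-SVP to M06-2X/6-31G(d)//B3LYP-D3(BJ)/def2-SVP, in electronic energy in the gas phase, raises the barrier, counted from the reactant at its lowest located minimum, by 7.8 kcal/mol. The saddle point then stands at a 42.6 kcal/mol barrier in electronic energy above the reactant at its lowest located minimum at M06-2X/6-31G(d)//B3LYP-D3(BJ)/def2-SVP in the gas phase. With the other, going from B3LYP-D3(BJ)/def2-SVP to M06-2X/6-311+G(d,p)//B3LYP-D3(BJ)/def2-SVP, in electronic energy in the gas phase, raises the barrier, counted from the reactant at its lowest located minimum, by 5.3 kcal/mol. I write down a 40.1 kcal/mol barrier in electronic energy above the reactant at its lowest located minimum at M06-2X/6-311+G(d,p)//B3LYP-D3(BJ)/def2-SVP in the gas phase.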